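`CO/[CH:4]=[CH:9]/[CH:2]=[CH2:8].O=[N+]([O-])[CH:3]=[CH2:7]`

Six carbon atoms make up the ring in which the bonds change at the saddle point: C8, C2, C9 and C4 of the diene `C=C/C=C/OC`, and C3 and C7 of the nitroalkene `C=C[N+](=O)[O-]`. The labelled reaction is `CO/[CH:4]=[CH:9]/[CH:2]=[CH2:8].O=[N+]([O-])[CH:3]=[CH2:7]>>CO[C@@H:4]1[CH:9]=[CH:2][CH2:8][CH2:7][C@@H:3]1[N+](=O)[O-]`. Two new bonds appear, C8-C7 forms and C4-C3 forms, and these close the cyclohexene `CO[C@@H:4]1[CH:9]=[CH:2][CH2:8][CH2:7][C@@H:3]1[N+](=O)[O-]`. Within the diene, C8-C2 drops to a single bond and C9-C4 drops to a single bond, while C2-C9 rises to a double bond. In the nitroalkene, C7-C3 drops to a single bond. The methoxy group stands on C4 and the nitro group on C3, so the two substituents end up on neighbouring ring carbons of the product. The transition state treated in this case is the endo one.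

The saddle point and the minima on both sides of it were optimised at B3LYP-D3(BJ)/def2-SVP; all other levels enter as single points on those geometries. What this case allows one to ask is limited and definite. How does the barrier of this cycloaddition move when the level is changed, and in which direction? What does the reaction energy do under the same changes?

A convention is needed at this point: barriers are counted from the separated molecules; unless something else is named they are given in electronic energy, in the gas phase, at B3LYP-D3(BJ)/def2-SVP.

The shifts come next, one level after another. According to the calculation, going from B3LYP-D3(BJ)/def2-SVP to M06-2X/def2-SVP//B3LYP-D3(BJ)/def2-SVP, in electronic energy in the gas phase, raises the barrier, counted from the separated molecules, by 3.3 kcal/mol. With the same basis set again, going from B3LYP-D3(BJ)/def2-SVP to ωB97M-V/def2-SVP//B3LYP-D3(BJ)/def2-SVP, in electronic energy in the gas phase, raises the barrier, counted from the separated molecules, by 4.2 kcal/mol. For the remaining level, the calculation shows that going from B3LYP-D3(BJ)/def2-SVP to ωB97X-D/def2-TZVP//B3LYP-D3(BJ)/def2-SVP, in electronic energy in the gas phase, raises the barrier, counted from the separated molecules, by 8.9 kcal/mol.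

As for the barriers themselves, the calculation finds that the barrier in electronic energy above the separated molecules in the gas phase, always with the saddle point and the minima on both sides as optimised at B3LYP-D3(BJ)/def2-SVP, comes to 3.2 kcal/mol at B3LYP-D3(BJ)/def2-SVP, 6.5 kcal/mol at M06-2X/def2-SVP, 7.4 kcal/mol at ωB97M-V/def2-SVP and 12.1 kcal/mol at ωB97X-D/def2-TZVP.

The reaction energies are a separate matter. At the geometry's own level the calculation gives a reaction energy of -43.7 kcal/mol in electronic energy between the separate, relaxed molecules of the two sides at B3LYP-D3(BJ)/def2-SVP in the gas phase. The next level yields a reaction energy of -49.3 kcal/mol in electronic energy between the separate, relaxed molecules of the two sides at M06-2X/def2-SVP//B3LYP-D3(BJ)/def2-SVP in the gas phase. Then comes a reaction energy of -53.1 kcal/mol in electronic energy between the separate, relaxed molecules of the two sides at ωB97M-V/def2-SVP//B3LYP-D3(BJ)/def2-SVP in the gas phase. The calculation with the remaining level gives a reaction energy of -43.6 kcal/mol in electronic energy between the separate, relaxed molecules of the two sides at ωB97X-D/def2-TZVP//B3LYP-D3(BJ)/def2-SVP in the gas phase.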